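`Oc1ccc(/[C:3]([CH:5]=[CH2:7])=[CH:2]/[CH:9]=[CH:10]\[CH3:8])cc1>>Oc1ccc([C:3](=[CH:5]/[CH3:7])/[CH:2]=[CH:9]\[CH:10]=[CH2:8])cc1`

`CO/[C:3]([CH:5]=[CH2:7])=[CH:2]/[CH:9]=[CH:10]\[CH3:8]>>CO[C:3](=[CH:5]/[CH3:7])/[CH:2]=[CH:9]\[CH:10]=[CH2:8]`

The two reactions drawn here belong to one class: read from left to right, each is a [1,7]-sigmatropic hydrogen shift.

Both reactions share one carbon skeleton, a chain of seven carbons that runs C7, C5, C3, C2, C9, C10, C8. Each reactant is a conjugated triene along this chain, with a methylene end at C7 and a methyl group at C8, and H8 is one of the hydrogens of that methyl group. In both reactions H8-C8 breaks and H8-C7 forms, carrying H8 from one end of the chain to the other. Along the chain, C8-C10, C9-C2 and C3-C5 each rise to a double bond, while C10-C9, C2-C3 and C5-C7 each drop to a single bond.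

The one group that is changed stands on C3. In the 4-hydroxyphenyl member, C3 carries a benzene ring with a hydroxyl group on the ring carbon opposite the point of attachment; in the methoxy member, C3 carries a methoxy group through its oxygen. C3 is neither of the two atoms that gain or lose a bond to H8: it lies two bonds from C7 and four bonds from C8. Each product is again a conjugated triene, with the group in place on C3, a methyl group at C7 and a methylene end at C8.

The geometries come from B3LYP-D3(BJ)/def2-SVP for both levels; the barriers are given in electronic energy, in the gas phase; either member's barrier starts from the reactant at its lowest located minimum; no lower barrier is named where the two lie within 1.0 kcal/mol.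

The barriers at B3LYP-D3(BJ)/def2-SVP are 21.8 kcal/mol for the 4-hydroxyphenyl member and 25.4 kcal/mol for the methoxy member; the 4-hydroxyphenyl member's is the lower by 3.6 kcal/mol.

For the 4-hydroxyphenyl member the barrier at B3LYP-D3(BJ)/def2-TZVP is 23.8 kcal/mol, for the methoxy member it is 27.0 kcal/mol: the two lie 3.2 kcal/mol apart, and the 4-hydroxyphenyl member has the lower barrier.

Going from B3LYP-D3(BJ)/def2-SVP to B3LYP-D3(BJ)/def2-TZVP, the barrier of the 4-hydroxyphenyl member moves by +2.0 kcal/mol, that of the methoxy member by +1.6 kcal/mol; the gap between the two, counted as the methoxy member's barrier less the 4-hydroxyphenyl member's, changes from +3.6 kcal/mol to +3.2 kcal/mol, by 0.4 kcal/mol.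

Among 164 counted pairs that 66 reactions of the class form, a barrier's move has a median size of 2.1 kcal/mol, a gap's move one of 0.2 kcal/mol, and eight of ten gaps move by no more than 0.4 kcal/mol; 102 of the pairs have a gap that is called at B3LYP-D3(BJ)/def2-SVP: at B3LYP-D3(BJ)/def2-TZVP the order is kept in 89 of these, turned round in none and too close to call in 13; this pair is one of those counted.

With a further pair of the class in view, the gap at B3LYP-D3(BJ)/def2-SVP stands for the gap at B3LYP-D3(BJ)/def2-TZVP, give or take 0.4 kcal/mol in eight cases of ten; against a gap's 0.2 kcal/mol, a barrier's own median move is 2.1 kcal/mol: twice as much or more; these numbers are on the change of level alone, not on how true either level is.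

This pair's gap moves by 0.4 kcal/mol, within the allowance of 0.4 kcal/mol; and the order stands: the lower barrier is the 4-hydroxyphenyl member's at B3LYP-D3(BJ)/def2-SVP and at B3LYP-D3(BJ)/def2-TZVP.

How often such an estimate holds was counted on some computed cases of the class; for further cases it may hold less often.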